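Question: how does the four-membered lactam `CN(C)C(=O)[C@H]1CC(=O)N1C` fall apart into `C=CC(=O)N(C)C` and `CN=C=O`, what does its transition state look like, and what does the climb cost?

The forecaster could see the drawn structures, the list of bonds that change, the s-cis shape of the transition state and the method to be used. It could see no energy, no distance and no bond order. With labels the reaction is `CN(C)C(=O)[C@H:8]1[CH2:2][C:1](=O)[N:4]1C>>CN(C)C(=O)[CH:8]=[CH2:2].C[N:4]=[C:1]=O`. The drawn ring has four members: C1, C2, C8 and N4. C1 is the ring carbonyl carbon, C2 is the methylene carbon, C8 bears the dimethylamide group, and N4 bears a methyl group. C2-C1 breaks and C8-N4 breaks. C2-C8 rises to a double bond, and N4-C1 rises to a double bond, which leaves an alkene and an isocyanate.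

The forecaster reasoned that the two ring bonds would open in one event but unevenly, since it thought them electronically different. It pictured C2-C1 as a plain single bond next to a carbonyl group, and it pictured the lone pair of N4 as already committed to that carbonyl group. C2-C1 was therefore expected to be stretched further than C8-N4 at the transition state. C8-N4 was expected to stay close to a stretched single bond. On the energy, the forecaster argued that the dimethylamide group would stabilise negative character on C8 and would bring the barrier down somewhat. It also argued that the cost should stay considerable, since the new double bonds would be only partly made when the ring bonds are largely gone. The forecaster judged that the methyl group on N4 would give no special help. The forecaster concluded that the transition state would be central, since both ring bonds would be partly broken and neither double bond complete.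

Now the optimised structures, beginning with geometry. The ring starts with a C2-C1 distance of 1.54 Å at the reactant end of the path and a C8-N4 distance of 1.47 Å. At the saddle point the carbon-carbon ring bond shows a C2-C1 distance of 1.88 Å at the transition state. The forecast of 2.20 Å for C2-C1 is 0.32 Å longer than the calculated value. The carbon-nitrogen ring bond shows a C8-N4 distance of 2.29 Å. For this second distance, the forecast of 1.95 Å for C8-N4 is 0.34 Å shorter than the calculated value.

How far has each bond come? A convention is needed here: charges are IAO charges and bond orders are Wiberg bond orders in the IAO basis, at B3LYP-D3(BJ)/def2-SVP. The breaking bonds carry a bond order of 0.46 for C2-C1 at the transition state and a bond order of 0.17 for C8-N4. The bonds that gain order carry a bond order of 1.40 for C2-C8 and a bond order of 1.55 for N4-C1. In terms of progress, C2-C1 stands at 50% of its change in bond order, and C8-N4 stands at 82% of its change in bond order. The two breaking bonds have made 66% of their change in bond order on average. Regarding the place of the saddle point on the path, the blind forecast that the transition state would be central does not hold: the saddle point is late.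

The nitrogen atom has a charge of -0.20 e on N4 at the reactant end of the path and a charge of -0.44 e on N4 at the transition state.

Last comes the energy, with its convention: barriers are counted from the minimum at the reactant end of the path; unless something else is named they are given in electronic energy, in the gas phase, at ωB97M-V/def2-TZVP//B3LYP-D3(BJ)/def2-SVP. The two fragments lie at a reaction energy in electronic energy between the minima at the two ends of the path at ωB97M-V/def2-TZVP//B3LYP-D3(BJ)/def2-SVP in the gas phase that comes to 10.0 kcal/mol. Across the methods tried, the barrier in electronic energy above the minimum at the reactant end of the path in the gas phase, always with the saddle point and the minima on both sides as optimised at B3LYP-D3(BJ)/def2-SVP, comes to 53.7 kcal/mol at B3LYP-D3(BJ)/def2-SVP, 51.1 kcal/mol at B3LYP/6-31G(d), 49.2 kcal/mol at B3LYP-D3(BJ)/def2-TZVP, 60.9 kcal/mol at PBE0-D3(BJ)/def2-SVP and 57.6 kcal/mol at ωB97M-V/def2-TZVP. Set against that last figure, the blind forecast of 46.0 kcal/mol for the barrier in electronic energy above the minimum at the reactant end of the path at ωB97M-V/def2-TZVP//B3LYP-D3(BJ)/def2-SVP in the gas phase lies 11.6 kcal/mol under the calculated value.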